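`O=[C:7]=[CH:1]C(F)(F)F.COC(=O)OC[CH:3]=[O:8]>>COC(=O)OC[C@@H:3]1[C@H:1](C(F)(F)F)[C:7](=O)[O:8]1`

`O=[C:7]=[CH:1]Br.COC(=O)OC[CH:3]=[O:8]>>COC(=O)OC[C@@H:3]1[C@H:1](Br)[C:7](=O)[O:8]1`

As drawn, from left to right, either reaction is a [2+2] cycloaddition of a ketene with a carbonyl compound to a beta-lactone.

A single group separates the two structures: the trifluoromethyl member carries a trifluoromethyl group on C1 of the ketene, and the bromo member carries a bromine atom there. In each ketene, C1 also bears one hydrogen and is doubly bonded to C7, which is doubly bonded to its oxygen. The partner is the same molecule in both reactions, an aldehyde whose carbonyl carbon C3 is doubly bonded to O8. C3 also bears one hydrogen and a methylene group, and this methylene is attached through oxygen to a methyl carbonate unit. Two bonds form in each reaction: C1-C3 forms between the ketene carbon that bears the group and the aldehyde carbon, and C7-O8 forms between the central ketene carbon and the aldehyde oxygen. C1-C7 drops to a single bond, and C3-O8 drops to a single bond. The changed group stands directly on a reacting atom: C1 is one end of the new bond C1-C3. Each product is a beta-lactone with a four-membered ring of three carbons and one oxygen. In that ring, C7 keeps its oxygen as the lactone carbonyl, C1 bears the trifluoromethyl group or the bromine atom, and C3 bears the methylene that leads to the methyl carbonate unit.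

Two barriers that lie 1.0 kcal/mol or less apart count as too close to call; the energies at both levels rest on the geometries optimised at B3LYP-D3(BJ)/def2-SVP; every barrier below is an electronic energy in the gas phase; the two barriers have one kind of zero: the separated molecules. At B3LYP-D3(BJ)/def2-SVP the barrier is 20.2 kcal/mol for the trifluoromethyl member and 14.8 kcal/mol for the bromo member, a gap of 5.4 kcal/mol with the bromo member as the lower. For the trifluoromethyl member the barrier at ωB97M-V/def2-TZVP is 24.9 kcal/mol, for the bromo member it is 18.7 kcal/mol: the two lie 6.2 kcal/mol apart, and the bromo member has the lower barrier. Set against B3LYP-D3(BJ)/def2-SVP, ωB97M-V/def2-TZVP moves the trifluoromethyl member's barrier by +4.7 kcal/mol and the bromo member's by +3.9 kcal/mol; with its sign, as the bromo member's barrier less the trifluoromethyl member's, the gap reads -5.4 kcal/mol and then -6.2 kcal/mol: a move of 0.8 kcal/mol. Over 461 counted pairs, made of 357 reactions of this class, a single barrier moves by a median of 4.7 kcal/mol, the gap of a pair by a median of 0.7 kcal/mol, signs left aside; eight of ten gaps keep within 1.5 kcal/mol; counted over the 338 pairs whose gap is called at B3LYP-D3(BJ)/def2-SVP: the same order at ωB97M-V/def2-TZVP in 306, the other order in 4, too close to call in 28; this pair is among those counted. If a further pair of this class is in question, the gap at B3LYP-D3(BJ)/def2-SVP stands for the gap at ωB97M-V/def2-TZVP, give or take 1.5 kcal/mol in eight cases of ten; a barrier by itself moves by 4.7 kcal/mol in the median, at least twice as far as a gap (0.7 kcal/mol); these numbers leave aside how near either level comes to the truth. For this pair the gap's move is 0.8 kcal/mol: within the 1.5 kcal/mol of eight in ten; the bromo member has the lower barrier at B3LYP-D3(BJ)/def2-SVP and at ωB97M-V/def2-TZVP alike: the order holds.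

How often such an estimate holds was counted on some computed cases of the class; for further cases it may hold less often.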